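One bond to make, one to break, in `C1CC(/[CH:6]=[CH:4]\[CH2:3][SiH3:9])C1>>C1CC([C@@H:6]([SiH3:9])[CH:4]=[CH2:3])C1`: Si9-C6 forms and Si9-C3 breaks. I read the rest off the drawing. Si9 starts on C3 and ends on C6. C3-C4 rises to a double bond. C4-C6 drops to a single bond. The four-membered ring stays as drawn.

As drawn, from left to right, this step is a 1,3-silyl shift of an allylsilane.

Now I fix what is open. How high is the saddle point between these two structures? Does that height stay put when I change the kind of energy I quote? And where does the path end, measured from its start? I take these in turn.

Energies are given in electronic energy at ωB97M-V/def2-TZVP//B3LYP-D3(BJ)/def2-SVP in the gas phase, unless something else is named, and a barrier is counted from the reactant at its lowest located minimum. I begin with the bare electronic number. The climb to the saddle point comes out as a barrier of 49.4 kcal/mol in electronic energy above the reactant at its lowest located minimum at ωB97M-V/def2-TZVP//B3LYP-D3(BJ)/def2-SVP in the gas phase.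

Now the vibrations enter, one term at a time. Zero-point energy is the vibrational energy a molecule keeps even at absolute zero. With that term in place, I have a barrier of 48.2 kcal/mol in electronic energy with zero-point energy above the reactant at its lowest located minimum at ωB97M-V/def2-TZVP//B3LYP-D3(BJ)/def2-SVP in the gas phase. On the geometry level, going from electronic energy to electronic energy with zero-point energy at B3LYP-D3(BJ)/def2-SVP in the gas phase lowers the barrier, counted from the reactant at its lowest located minimum, by 1.2 kcal/mol.

Enthalpy is my next stop. For this saddle point I write down a barrier of 47.8 kcal/mol in enthalpy above the reactant at its lowest located minimum at ωB97M-V/def2-TZVP//B3LYP-D3(BJ)/def2-SVP in the gas phase. The matching step on the geometry level is plain too: going from electronic energy to enthalpy at B3LYP-D3(BJ)/def2-SVP in the gas phase lowers the barrier, counted from the reactant at its lowest located minimum, by 1.6 kcal/mol.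

Free energy comes next, in its harmonic form. The calculation places the step at a barrier of 49.3 kcal/mol in free energy (harmonic, 1 atm) above the reactant at its lowest located minimum at ωB97M-V/def2-TZVP//B3LYP-D3(BJ)/def2-SVP in the gas phase. Again I check the geometry level: going from electronic energy to free energy (harmonic, 1 atm) at B3LYP-D3(BJ)/def2-SVP in the gas phase moves the barrier, counted from the reactant at its lowest located minimum, by 0.1 kcal/mol, which counts as about the same.

What happens with the low modes? I switch to Grimme's treatment of them and note a barrier of 48.9 kcal/mol in free energy (low modes after Grimme, 1 atm) above the reactant at its lowest located minimum at ωB97M-V/def2-TZVP//B3LYP-D3(BJ)/def2-SVP in the gas phase. I keep the shift beside it: going from electronic energy to free energy (low modes after Grimme, 1 atm) at B3LYP-D3(BJ)/def2-SVP in the gas phase moves the barrier, counted from the reactant at its lowest located minimum, by 0.5 kcal/mol, which counts as about the same.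

The standard state is the last thing I change. In the harmonic treatment I now have a barrier of 49.3 kcal/mol in free energy (harmonic, 1 M) above the reactant at its lowest located minimum at ωB97M-V/def2-TZVP//B3LYP-D3(BJ)/def2-SVP in the gas phase. With the low modes after Grimme, I have a barrier of 48.9 kcal/mol in free energy (low modes after Grimme, 1 M) above the reactant at its lowest located minimum at ωB97M-V/def2-TZVP//B3LYP-D3(BJ)/def2-SVP in the gas phase.

That settles the saddle point, so I turn to where the step leads. The geometry level gives a reaction energy of 2.7 kcal/mol in electronic energy between the minima at the two ends of the path at B3LYP-D3(BJ)/def2-SVP in the gas phase. The path closes on a reaction energy of 2.0 kcal/mol in electronic energy between the minima at the two ends of the path at ωB97M-V/def2-TZVP//B3LYP-D3(BJ)/def2-SVP in the gas phase.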